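What do people mean by "the barrier" of a reaction, when one saddle point can be quoted as several different numbers?

Let us take one reaction and read it off the drawing: `FC(F)(F)[C:1]([CH:6]=[CH2:5])=[CH2:4].Fc1c(F)c(F)c(C[CH:3]=[O:2])c(F)c1F>>Fc1c(F)c(F)c(C[C@@H:3]2[CH2:4][C:1](C(F)(F)F)=[CH:6][CH2:5][O:2]2)c(F)c1F`. The diene carries a trifluoromethyl group on C1, right beside the methylene end C4. Its other methylene end, C5, is bonded to C6, which bears only hydrogen. The aldehyde carbon C3 holds O2 and a methylene group that leads to a pentafluorophenyl ring. Two bonds form, C4-C3 and C5-O2. C3-O2 drops to a single bond, as do C4-C1 and C6-C5, and C1-C6 rises to a double bond. At the transition state the reacting atoms form a ring of six atoms, and its shape is exo.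

As drawn, from left to right, this step is a hetero-Diels-Alder reaction of a diene with a heterodienophile.

How high is the climb to that saddle point? What happens to the number when the kind of energy changes, and when the level or the medium changes?

We begin by fixing a convention: unless something else is named, barriers are counted from the separated molecules and given in electronic energy, in the gas phase, at ωB97M-V/def2-TZVP//B3LYP-D3(BJ)/def2-SVP. The step then has a barrier that comes to 25.0 kcal/mol above the separated molecules, in electronic energy at ωB97M-V/def2-TZVP//B3LYP-D3(BJ)/def2-SVP in the gas phase.

Now we go through the kinds of energy, one term at a time. Zero-point energy is the vibrational energy that a molecule keeps even in its lowest vibrational level. With that term in place, the step has a barrier that comes to 27.0 kcal/mol above the separated molecules, in electronic energy with zero-point energy at ωB97M-V/def2-TZVP//B3LYP-D3(BJ)/def2-SVP in the gas phase. Enthalpy comes next and brings a barrier that comes to 26.2 kcal/mol above the separated molecules, in enthalpy at ωB97M-V/def2-TZVP//B3LYP-D3(BJ)/def2-SVP in the gas phase. Free energy gives a barrier that comes to 40.2 kcal/mol above the separated molecules, in free energy (harmonic, 1 atm) at ωB97M-V/def2-TZVP//B3LYP-D3(BJ)/def2-SVP in the gas phase. The treatment of the low modes is the next switch, and it gives a barrier that comes to 41.8 kcal/mol above the separated molecules, in free energy (low modes after Grimme, 1 atm) at ωB97M-V/def2-TZVP//B3LYP-D3(BJ)/def2-SVP in the gas phase. The standard state is the remaining switch, which brings a barrier that comes to 38.3 kcal/mol above the separated molecules, in free energy (harmonic, 1 M) at ωB97M-V/def2-TZVP//B3LYP-D3(BJ)/def2-SVP in the gas phase. With both switches thrown, the step has a barrier that comes to 39.9 kcal/mol above the separated molecules, in free energy (low modes after Grimme, 1 M) at ωB97M-V/def2-TZVP//B3LYP-D3(BJ)/def2-SVP in the gas phase.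

Next, keep the geometries and change the level. The barrier in electronic energy above the separated molecules in the gas phase, always with the saddle point and the minima on both sides as optimised at B3LYP-D3(BJ)/def2-SVP, comes to 18.2 kcal/mol at B3LYP-D3(BJ)/def2-SVP, 23.9 kcal/mol at M06-2X/6-311+G(d,p), 20.9 kcal/mol at M06-2X/6-31G(d), 22.0 kcal/mol at ωB97X-D/def2-SVP and 25.0 kcal/mol at ωB97M-V/def2-TZVP. Three shifts against the geometry's own level spell this out. In electronic energy in the gas phase, the change from B3LYP-D3(BJ)/def2-SVP to M06-2X/6-31G(d)//B3LYP-D3(BJ)/def2-SVP raises the barrier, counted from the separated molecules, by 2.7 kcal/mol. Next, in electronic energy in the gas phase, the change from B3LYP-D3(BJ)/def2-SVP to ωB97X-D/def2-SVP//B3LYP-D3(BJ)/def2-SVP raises the barrier, counted from the separated molecules, by 3.8 kcal/mol. Then, in electronic energy in the gas phase, the change from B3LYP-D3(BJ)/def2-SVP to M06-2X/6-311+G(d,p)//B3LYP-D3(BJ)/def2-SVP raises the barrier, counted from the separated molecules, by 5.7 kcal/mol.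

The medium is the remaining question, with two continuum treatments for each of two solvents. At B3LYP-D3(BJ)/def2-SVP, in electronic energy, a conductor-like polarizable continuum model of acetonitrile in place of the gas phase raises the barrier, counted from the separated molecules, by 1.5 kcal/mol, and at B3LYP-D3(BJ)/def2-SVP, in electronic energy, the SMD (solvation model based on density) continuum model of acetonitrile in place of the gas phase moves the barrier, counted from the separated molecules, by 0.9 kcal/mol: the two values count as about the same. At B3LYP-D3(BJ)/def2-SVP, in electronic energy, a conductor-like polarizable continuum model of toluene in place of the gas phase moves the barrier, counted from the separated molecules, by 0.8 kcal/mol: the two values count as about the same, and at B3LYP-D3(BJ)/def2-SVP, in electronic energy, the SMD (solvation model based on density) continuum model of toluene in place of the gas phase moves the barrier, counted from the separated molecules, by 0.8 kcal/mol: the two values count as about the same.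

Where does the step lead? The step has a reaction energy that comes to -21.5 kcal/mol between the minima at the two ends of the path, in electronic energy at B3LYP-D3(BJ)/def2-SVP in the gas phase. The path shows a reaction energy that comes to -24.9 kcal/mol between the minima at the two ends of the path, in electronic energy at ωB97M-V/def2-TZVP//B3LYP-D3(BJ)/def2-SVP in the gas phase.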